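In `O=[N+]([O-])c1ccc([C:3]#[N+:4][CH2-:6])cc1`, C3 carries a benzene ring with a nitro group in the para position, a triple bond joins C3 to N4, and N4 bears the methylene end C6. The drawing places a formal positive charge on N4 and a formal negative charge on C6. In `N#CC[N:5]=[CH2:2]`, N5 carries a cyanomethyl group and is double-bonded to the second methylene end, C2. The cyano group stands one methylene away from N5, and the nitro group stands on the ring attached to C3. The two molecules combine to `N#CC[N:5]1[CH2:6][N:4]=[C:3](c2ccc([N+](=O)[O-])cc2)[CH2:2]1`. As drawn, from left to right, this step is a 1,3-dipolar cycloaddition of a nitrile ylide to an imine.

Two bonds form, C3-C2 and C6-N5, and each joins an atom of the ylide to an atom of the imine. C2-N5 drops to a single bond. The product contains a five-membered ring. Its members are N5, C6, N4, C3 and C2. Three of these atoms, C3, N4 and C6, come from the ylide, and two, C2 and N5, from the imine. In the product, C2 stands between N5 and C3, and C6 between N5 and N4. N5 ends with three single bonds, to the cyanomethyl group, C2 and C6. The formal charges on N4 and C6 are gone, and a double bond joins C3 to N4. The aryl ring stays on C3. The cyano group and the nitro group appear unchanged in the product.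

What follows is electronic energy at B3LYP-D3(BJ)/def2-SVP in the gas phase, with each barrier counted from the complex of the two partners, wherever nothing else is named. Bond orders are Wiberg bond orders in the IAO basis. The atom pairs to watch are C3 with C2 and C6 with N5: the point at 24% of the stretch of the path in which the bonds change has an electronic energy at B3LYP-D3(BJ)/def2-SVP in the gas phase of 3.8 kcal/mol above the complex of the two partners, with 2.38 Å for C3-C2 (bond order 0.18), 2.69 Å for C6-N5 (0.11). Where does the transition state lie? The transition state comes at 40% of the stretch of the path in which the bonds change. Is this transition state early or late? Early or late is judged here by the bond orders: on average the two forming bonds have come 26% of their way at the transition state (early under 40%, late over 60%), which makes it early; the place on the way, in per cent of the stretch, is a second measure. How high is the climb to it? The calculation gives a barrier of 5.1 kcal/mol at B3LYP-D3(BJ)/def2-SVP in the gas phase, in electronic energy, above the complex of the two partners. Beside it stands a barrier of 6.0 kcal/mol at ωB97M-V/def2-TZVP//B3LYP-D3(BJ)/def2-SVP in the gas phase, in electronic energy, above the complex of the two partners. The path runs in one stage.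

C3-C2 and C6-N5 are again the bonds to look at: the point at 99% of the stretch of the path in which the bonds change has an electronic energy at B3LYP-D3(BJ)/def2-SVP in the gas phase of 44.0 kcal/mol below the complex of the two partners, with 1.58 Å for C3-C2 (bond order 0.96), 1.65 Å for C6-N5 (0.90). From the point at 99% of that stretch the energy has 15.0 kcal/mol yet to fall to the minimum at the product end of the path. The step has a reaction energy of -59.0 kcal/mol at B3LYP-D3(BJ)/def2-SVP in the gas phase, in electronic energy, between the minima at the two ends of the path. For steps of this kind the more reliable ωB97M-V/def2-TZVP puts the reaction energy about 7 kcal/mol lower than B3LYP-D3(BJ)/def2-SVP does, which would make it about -66 kcal/mol for this step.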